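The bonds to be made and broken in `CS[C:1](=[S:8])[O:5][C@@:4]1(C(=O)N(C)C)CC[CH2:3]1>>CS[C:1]([SH:8])=[O:5].CN(C)C(=O)[C:4]1=[CH:3]CC1` are three: H3-S8 forms, and H3-C3 and C4-O5 break. In the reactant `CS[C:1](=[S:8])[O:5][C:4]1(C(=O)N(C)C)CC[CH2:3]1`, C3 and C4 are neighbours in a four-membered ring of carbon atoms. C3 carries H3; C4 carries O5 and the dimethylamide group. O5 is bonded to C1, and C1 bears a methylthio group and, by a double bond, S8. H3 thus has to pass from C3 to S8, and O5 has to leave C4. C3-C4 rises to a double bond, and the four-membered ring stays closed in `CN(C)C(=O)[C:4]1=[CH:3]CC1`. O5-C1 rises to a double bond and C1-S8 drops to a single bond, which gives `CS[C:1](=[O:5])[SH:8]`, with the former H3 now on S8. The dimethylamide group stays on C4 and the methylthio group stays on C1 from one side of the arrow to the other. The step drawn here, read from left to right, is a Chugaev elimination. At the transition state the reacting atoms form a ring of six atoms. The six atoms in question are H3, S8, C1, O5, C4 and C3.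

Throughout, the level is B3LYP-D3(BJ)/def2-SVP in the gas phase, the energies are given in electronic energy and a barrier is counted from the minimum at the reactant end of the path, unless something else is named. Likewise, by bond order is meant the Wiberg bond order in the IAO basis. Of the drawn bonds, C4-O5 is the one to look at here, with H3-C3 and H3-S8 beside it. 24% of the way along the stretch of the path in which the bonds change, the electronic energy at B3LYP-D3(BJ)/def2-SVP in the gas phase lies 22.3 kcal/mol above the minimum at the reactant end of the path; H3-S8 measures 2.13 Å (bond order 0.09), H3-C3 measures 1.11 Å (0.83), C4-O5 measures 1.85 Å (0.57). Do the bonds change together or one after the other? Along the path C4-O5 changes before H3-S8. Each of the three drawn bonds has its own midpoint on the stretch: C4-O5 reaches half of its change at 35% of the stretch of the path in which the bonds change, H3-C3 reaches half of its change at 63% of that stretch, and H3-S8 reaches half of its change at 64% of that stretch. The path runs in one stage.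

Where does the transition state lie? The transition state lies at 55% of the stretch of the path in which the bonds change. How does its position read from the bond changes themselves? Judged by how far the bond changes have come at the transition state, 46% on average (under 40% early, over 60% late), the transition state is central; the per cent of the stretch says where it lies on the way, which is another measure. How do the drawn bonds compare there? At the transition state, H3-S8 is less advanced than C4-O5, and at the transition state, H3-C3 is less advanced than C4-O5. At the transition state, H3-C3 and H3-S8 are about equally far along. How high is the barrier? In the calculation the climb comes out as a 28.8 kcal/mol barrier at B3LYP-D3(BJ)/def2-SVP in the gas phase, in electronic energy, above the minimum at the reactant end of the path. Beside it stands a 35.9 kcal/mol barrier at ωB97M-V/def2-TZVP//B3LYP-D3(BJ)/def2-SVP in the gas phase, in electronic energy, above the minimum at the reactant end of the path. The transition state is the place to look again at H3-S8, H3-C3 and C4-O5. 55% of the way along the stretch of the path in which the bonds change, the electronic energy at B3LYP-D3(BJ)/def2-SVP in the gas phase lies 28.8 kcal/mol above the minimum at the reactant end of the path; H3-S8 measures 1.85 Å (bond order 0.29), H3-C3 measures 1.22 Å (0.62), C4-O5 measures 2.20 Å (0.21). At 55% of that stretch the path is not yet at its end: the energy there lies 26.2 kcal/mol above the minimum at the product end of the path. The step has a 2.6 kcal/mol reaction energy at B3LYP-D3(BJ)/def2-SVP in the gas phase, in electronic energy, between the minima at the two ends of the path.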